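An acetyl group and a pyridine ring sit on the same ketene carbon, and a methyl group sits on one end of the alkyne: `C[C:9](=[O:2])[C:4](c1cccnc1)=[C:7]=[O:5].C[C:8]#[CH:3]>>C[c:9]1[o:2][cH:3][c:8](C)[c:7](=[O:5])[c:4]1-c1cccnc1`. The step drawn here, read from left to right, is a [4+2] cycloaddition of an alpha-oxoketene with an alkyne to a 4H-pyran-4-one. In the ketene, C4 carries three partners: the ketene carbon C7 through a double bond, the acetyl carbon C9 through a single bond, and the pyridine ring at a ring carbon separated from the ring nitrogen by one further carbon. C7 bears O5 as the ketene oxygen, while C9 bears the carbonyl oxygen O2 and a methyl group. The other reactant is propyne: C3 is the alkyne end with its hydrogen, C8 is the alkyne carbon with the methyl group, and a triple bond joins them. Two bonds form between the molecules. O2-C3 joins the acetyl oxygen to the alkyne carbon bearing hydrogen, and C7-C8 joins the ketene carbon to the alkyne carbon bearing methyl. Within the ketene portion, O2-C9 drops to a single bond, C4-C7 drops to a single bond, and C9-C4 rises to a double bond. C3-C8 drops to a double bond. The product holds two six-membered rings joined by a single bond: the pyranone, with one ring oxygen, and the pyridine. A solvent model enters by single points alone, on the geometries optimised in the gas phase; each barrier stands above the separated molecules; the barriers told here are electronic energies, all at B3LYP-D3(BJ)/def2-SVP. For this step a barrier of 18.7 kcal/mol in the gas phase stands beside one of 20.0 kcal/mol in a conductor-like polarizable continuum model of toluene; the shift with the change of medium is +1.3 kcal/mol. In the class as counted, 277 steps, the shift of the barrier has +1.4 kcal/mol as its median and +0.8 kcal/mol to +1.8 kcal/mol as the span of eight in ten; this step belongs to those counted and lies within that span. With a further step of the class in view, the barrier in the gas phase plus 1.4 kcal/mol serves as the estimate of the one in the conductor-like model of toluene; that estimate has a margin of 0.6 kcal/mol, the span's greatest distance from the median; the margin takes up the spread of the shift: how near a continuum model comes to a real solvent is another matter. Taking this step as the case, 18.7 kcal/mol plus 1.4 kcal/mol is 20.1 kcal/mol, and the calculation in the conductor-like model of toluene has 20.0 kcal/mol; the two lie 0.1 kcal/mol apart, inside the margin; had nothing been added, 1.3 kcal/mol would lie between the two.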